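`C[N:1]([C:4](C1OCCO1)=[O:3])[Si:8](C)(C)C>>C/[N:1]=[C:4](\C1OCCO1)[O:3][Si:8](C)(C)C`

`C[N:1]([CH:4]=[O:3])[Si:8](C)(C)C>>C/[N:1]=[CH:4]/[O:3][Si:8](C)(C)C`

Each of the two reactions drawn here, read from left to right, is a 1,3-shift of a silyl group from nitrogen to oxygen.

The 1,3-dioxolan-2-yl member and the hydrogen member share the same working parts: an amide whose nitrogen, N1, carries a methyl group and a trimethylsilyl group, and whose carbonyl carbon, C4, is double-bonded to the oxygen O3. In both, the silicon atom Si8 starts on N1 and ends on O3. Si8-O3 forms and Si8-N1 breaks. In the same step, N1-C4 rises to a double bond and C4-O3 drops to a single bond. The methyl group stays on N1, and the three methyl groups stay on Si8.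

The one change between the members is the group on C4. In the hydrogen member, that group is a single hydrogen atom, which makes the starting material a silylated formamide. In the 1,3-dioxolan-2-yl member, a ring takes its place. This ring has five members, three carbons and two oxygens, and it is attached through the carbon that stands between its two oxygens. The changed group therefore sits directly on C4, the atom bonded to both N1 and O3, and it stays there throughout. Each product is a silyl imidate, with the trimethylsilyl group on O3 and the methyl group on N1.

The two barriers have the same kind of zero: the reactant at its lowest located minimum; all barriers here are electronic energies from one level, B3LYP-D3(BJ)/def2-SVP; the geometries come from the gas phase for both media; no lower barrier is named where the two lie within 1.0 kcal/mol.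

The 1,3-dioxolan-2-yl member's barrier stands at 18.8 kcal/mol and the hydrogen member's at 21.4 kcal/mol in the gas phase: the 1,3-dioxolan-2-yl member has the lower barrier, by 2.6 kcal/mol.

For the 1,3-dioxolan-2-yl member the barrier in a conductor-like polarizable continuum model of acetonitrile is 20.2 kcal/mol, for the hydrogen member it is 22.6 kcal/mol, a gap of 2.4 kcal/mol with the 1,3-dioxolan-2-yl member as the lower.

Between the gas phase and the conductor-like model of acetonitrile the two barriers move by +1.4 kcal/mol (the 1,3-dioxolan-2-yl member) and +1.2 kcal/mol (the hydrogen member); the gap between the two, counted as the hydrogen member's barrier less the 1,3-dioxolan-2-yl member's, changes from +2.6 kcal/mol to +2.4 kcal/mol, by 0.2 kcal/mol.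

Across 244 counted pairs of 171 reactions in this class, the median size of a barrier's move is 0.8 kcal/mol, that of a gap's move 0.2 kcal/mol; 0.5 kcal/mol or less is the move of eight gaps in ten; counted over the 162 pairs whose gap is called in the gas phase: the same order in the conductor-like model of acetonitrile in 152, the other order in none, too close to call in 10; the count takes in this pair too.

Should a further pair of this class come up, the gap in the conductor-like model of acetonitrile is usually found within 0.5 kcal/mol of the gap in the gas phase; a barrier by itself moves by 0.8 kcal/mol in the median, at least twice as far as a gap (0.2 kcal/mol); what is counted is what the change of medium does to a pair's gap, not the error of the continuum model.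

For this pair the gap's move is 0.2 kcal/mol: within the 0.5 kcal/mol that covers eight cases of ten; the 1,3-dioxolan-2-yl member has the lower barrier in the gas phase and in the conductor-like model of acetonitrile alike: the order holds.

How often such an estimate holds was counted on some computed cases of the class; for further cases it may hold less often.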